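`C[CH:8]([OH:9])[C:6](C)(O)[CH:2](C)C`

Start with what the drawing allows. C6 carries a methyl group, a hydroxyl group and the isopropyl carbon C2, which bears a hydrogen and two methyl groups. Its neighbour C8 carries a methyl group, a hydrogen and the hydroxyl oxygen O9. The reaction as drawn is `C[CH:8]([OH:9])[C:6](C)(O)[CH:2](C)C>>C[CH:8]([CH:2](C)C)[C:6](C)(O)[OH:9]`. Which bonds have to go? C6-C2 breaks and C8-O9 breaks, while C8-C2 forms and C6-O9 forms. C2 and O9 trade places across C6 and C8, and C6 ends with two hydroxyl groups. At the transition state the reacting atoms form a ring of four atoms.

The forecaster reasoned that no charged intermediate would lower the cost. The forecaster argued that both migrating groups would have to hold bridged positions at once. The forecaster expected that penalty to set the height of the barrier. O9 should be the better bridging group, since its lone pairs could span C8 and C6 while C2 would offer only its single sigma pair. The forecaster expected the oxygen to lead. C6-O9 should build up while C8-O9 loosened, and only then should C6-C2 break and C8-C2 form. That should give one saddle with two distinguishable stages, an oxygen stage and an alkyl stage. The saddle should sit roughly midway.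

A sceptic fixes the terms of the test: the level is B3LYP-D3(BJ)/def2-SVP in the gas phase and the energies are given in electronic energy, unless something else is named; a barrier is counted from the minimum at the reactant end of the path. Bond orders are Wiberg bond orders in the IAO basis and charges are IAO charges.

Where do C6-C2 and C8-O9 stand low on the climb? 4% into the stretch of the path in which the bonds change, the electronic energy at B3LYP-D3(BJ)/def2-SVP in the gas phase stands at 36.3 kcal/mol above the minimum at the reactant end of the path; C8-C2 is 2.61 Å long (bond order 0.01), C6-O9 is 2.42 Å long (0.02), C6-C2 is 1.95 Å long (0.81), C8-O9 is 1.57 Å long (0.89).

Where does the saddle lie? The transition state comes at 46% of the stretch of the path in which the bonds change. As to its position among the bond changes, the blind forecast that the transition state would be central holds: judged by how far the bond changes have come at the transition state, 49% on average (under 40% early, over 60% late), the transition state is central; the per cent of the stretch says where it lies on the way, which is another measure. And the two bonds at O9? At the transition state, C8-O9 is further along than C6-O9.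

How high is that saddle? One answer is a 99.8 kcal/mol barrier in electronic energy above the minimum at the reactant end of the path at ωB97M-V/def2-TZVP//B3LYP-D3(BJ)/def2-SVP in the gas phase. The path's own answer is a 94.9 kcal/mol barrier in electronic energy above the minimum at the reactant end of the path at B3LYP-D3(BJ)/def2-SVP in the gas phase. The blind forecast of 55.0 kcal/mol for the barrier in electronic energy above the minimum at the reactant end of the path at B3LYP-D3(BJ)/def2-SVP in the gas phase came out 39.9 kcal/mol too low.

Do the bonds at C6 change together or one after the other? The blind forecast that C6-O9 would change before C6-C2 along the path does not hold: along the path C6-O9 lags behind C6-C2. For C6, C6-C2 reaches half of its change at 34% of the stretch of the path in which the bonds change, and C6-O9 reaches half of its change at 66% of that stretch. And at C8? Along the path C8-O9 changes before C8-C2. The number of stages remains: the blind forecast that the path would run in two stages does not hold: the path runs in one stage.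

What remains of C6-C2 and C8-O9 on the far side of the saddle? 77% into the stretch of the path in which the bonds change, the electronic energy at B3LYP-D3(BJ)/def2-SVP in the gas phase stands at 56.6 kcal/mol above the minimum at the reactant end of the path; C8-C2 is 1.86 Å long (bond order 0.83), C6-O9 is 1.98 Å long (0.61), C6-C2 is 2.46 Å long (0.02), C8-O9 is 2.35 Å long (0.02). At 77% of that stretch the path is not yet at its end: the energy there lies 63.9 kcal/mol above the minimum at the product end of the path. The step has a -7.3 kcal/mol reaction energy in electronic energy between the minima at the two ends of the path at B3LYP-D3(BJ)/def2-SVP in the gas phase.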